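Take the ring of five reacting atoms at the saddle point, and take it from the drawing of the step: `C/[N+:3]([O-:6])=[CH:4]/c1ccccc1F.C/[CH:7]=[CH:1]/C=O>>C[N:3]1[O:6][C@@H:7](C)[C@H:1](C=O)[C@@H:4]1c1ccccc1F`. Going round that ring you meet O6, N3, C4, C1 and C7.

As drawn, from left to right, this step is a 1,3-dipolar cycloaddition of a nitrone to an alkene.

Now read the structures. In the nitrone, N3 carries the positive charge and O6 the negative one, N3 is double-bonded to C4, and C4 bears the fluorinated benzene ring. In the alkene, C1 and C7 share a double bond; C1 bears the formyl group and C7 a methyl group. What has to happen? C4-C1 forms and O6-C7 forms, so two new bonds close the connection between the partners. C4-N3 drops to a single bond, and so does C1-C7. The saddle point we are dealing with is exo, with formyl as the reference group, and s-trans.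

Where do these structures come from? The saddle point and the minima on both sides were optimised at B3LYP-D3(BJ)/def2-SVP, and every other level you will meet today is a single point on those geometries. So you have two questions to keep in mind. How high is the barrier at each level? And how far does each value lie from the value at the geometry's own level?

Unless something else is named, barriers are counted from the separated molecules and given in electronic energy, in the gas phase, at B3LYP-D3(BJ)/def2-SVP. Our starting point, then, is an 8.9 kcal/mol barrier in electronic energy above the separated molecules at B3LYP-D3(BJ)/def2-SVP in the gas phase. What does the same functional give with the other basis set? That pairing yields a 15.1 kcal/mol barrier in electronic energy above the separated molecules at B3LYP-D3(BJ)/def2-TZVP//B3LYP-D3(BJ)/def2-SVP in the gas phase. Now bring in a second functional, and you have a 7.6 kcal/mol barrier in electronic energy above the separated molecules at PBE0-D3(BJ)/def2-SVP//B3LYP-D3(BJ)/def2-SVP in the gas phase. Its partner with the other basis set comes to a 12.7 kcal/mol barrier in electronic energy above the separated molecules at PBE0-D3(BJ)/def2-TZVP//B3LYP-D3(BJ)/def2-SVP in the gas phase. The next name on our list brings an 8.9 kcal/mol barrier in electronic energy above the separated molecules at M06-2X/6-31G(d)//B3LYP-D3(BJ)/def2-SVP in the gas phase. The last one brings a 16.2 kcal/mol barrier in electronic energy above the separated molecules at ωB97X-D/def2-TZVP//B3LYP-D3(BJ)/def2-SVP in the gas phase.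

And the energy of the whole step, from one side to the other? Take the levels in the same order. Our starting point has a reaction energy of -20.3 kcal/mol in electronic energy between the separate, relaxed molecules of the two sides at B3LYP-D3(BJ)/def2-SVP in the gas phase. Its partner has a reaction energy of -13.8 kcal/mol in electronic energy between the separate, relaxed molecules of the two sides at B3LYP-D3(BJ)/def2-TZVP//B3LYP-D3(BJ)/def2-SVP in the gas phase. The second functional brings a reaction energy of -27.5 kcal/mol in electronic energy between the separate, relaxed molecules of the two sides at PBE0-D3(BJ)/def2-SVP//B3LYP-D3(BJ)/def2-SVP in the gas phase. With its other basis set you find a reaction energy of -22.9 kcal/mol in electronic energy between the separate, relaxed molecules of the two sides at PBE0-D3(BJ)/def2-TZVP//B3LYP-D3(BJ)/def2-SVP in the gas phase. Next stands a reaction energy of -31.4 kcal/mol in electronic energy between the separate, relaxed molecules of the two sides at M06-2X/6-31G(d)//B3LYP-D3(BJ)/def2-SVP in the gas phase. The list closes with a reaction energy of -23.3 kcal/mol in electronic energy between the separate, relaxed molecules of the two sides at ωB97X-D/def2-TZVP//B3LYP-D3(BJ)/def2-SVP in the gas phase.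

Now return to the barriers and set each one against the geometry's own level, since that was your second question. Begin with the same functional: with B3LYP-D3(BJ)/def2-SVP as the reference, B3LYP-D3(BJ)/def2-TZVP//B3LYP-D3(BJ)/def2-SVP gives a barrier, counted from the separated molecules, that is 6.2 kcal/mol higher, in electronic energy in the gas phase. Then take the second functional, in its two pairings. For the first pairing, with B3LYP-D3(BJ)/def2-SVP as the reference, PBE0-D3(BJ)/def2-SVP//B3LYP-D3(BJ)/def2-SVP gives a barrier, counted from the separated molecules, that is 1.3 kcal/mol lower, in electronic energy in the gas phase. For the second, with B3LYP-D3(BJ)/def2-SVP as the reference, PBE0-D3(BJ)/def2-TZVP//B3LYP-D3(BJ)/def2-SVP gives a barrier, counted from the separated molecules, that is 3.8 kcal/mol higher, in electronic energy in the gas phase. What about the next name on the list? Here, from B3LYP-D3(BJ)/def2-SVP to M06-2X/6-31G(d)//B3LYP-D3(BJ)/def2-SVP the barrier, counted from the separated molecules, moves by 0.0 kcal/mol: the two values count as about the same; both barriers are in electronic energy in the gas phase. And the last name? Here, with B3LYP-D3(BJ)/def2-SVP as the reference, ωB97X-D/def2-TZVP//B3LYP-D3(BJ)/def2-SVP gives a barrier, counted from the separated molecules, that is 7.3 kcal/mol higher, in electronic energy in the gas phase.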